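`C[C@@H:2]1[CH:9]=[C:8](C(F)(F)F)[CH2:7][C:1]1=[O:4]>>C/[CH:2]=[CH:9]/[C:8](C(F)(F)F)=[CH2:7].[C-:1]#[O+:4]`

`C[C@H:2]1[CH:9]=[C:8](c2ccc([N+](=O)[O-])cc2)[CH2:7][C:1]1=[O:4]>>C/[CH:2]=[CH:9]/[C:8](c1ccc([N+](=O)[O-])cc1)=[CH2:7].[C-:1]#[O+:4]`

The two reactions shown share their class: either one, taken from left to right as drawn, is a cheletropic loss of carbon monoxide from a cyclic ketone to a diene.

One swap between the two drawings: the group on C8 is trifluoromethyl in the trifluoromethyl member and 4-nitrophenyl in the 4-nitrophenyl member. One account of the bonds does for both.

Left-hand side of each reaction: one molecule, a five-membered ring ketone. Going round the ring: C1, the carbonyl carbon carrying O4; then C2, which carries a methyl group; then C9 and C8, which share the ring double bond; then C7, a methylene bonded to C1. Right-hand side: two molecules. One is an open-chain diene, running from the methyl group on C2 through C9 and C8 to a methylene end at C7. The other is carbon monoxide, made up of C1 and O4.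

The bonds, then. C2-C1 and C7-C1 break. C2-C9 rises to a double bond. C8-C7 rises to a double bond. C9-C8 drops to a single bond. C1-O4 is a double bond on the left and a triple bond on the right. Every bond on the right joins atoms already bonded on the left.

The changed group sits directly on C8 on both sides, an atom whose bonds change. On the left, C8 is a ring double-bond carbon next to C7. On the right, C8 is an inner carbon of the diene, double-bonded to C7 and single-bonded to C9.

Which member has the lower, that is the more negative, reaction energy is said only for differences above 1.0 kcal/mol; structures are not part of the comparison: reactants and products are the gas-phase ones in both media; one definition serves both members: right-hand side less left-hand side, taken between the separate, relaxed molecules of the two sides; the four reaction energies are electronic energies, computed at B3LYP-D3(BJ)/def2-SVP.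

In the gas phase, 28.5 kcal/mol is computed as the reaction energy of the trifluoromethyl member, 30.0 kcal/mol as that of the 4-nitrophenyl member: the trifluoromethyl member is lower in reaction energy by 1.5 kcal/mol.

The reaction energies in a conductor-like polarizable continuum model of acetonitrile are 30.7 kcal/mol (the trifluoromethyl member) and 33.1 kcal/mol (the 4-nitrophenyl member): the trifluoromethyl member is lower in reaction energy by 2.4 kcal/mol.

The 4-nitrophenyl member's reaction energy less the trifluoromethyl member's equals the energy of an exchange on paper, in which the 4-nitrophenyl member's reaction runs forwards and the trifluoromethyl member's backwards.

From the gas phase to the conductor-like model of acetonitrile, +2.2 kcal/mol is the shift of the trifluoromethyl member's reaction energy and +3.1 kcal/mol that of the 4-nitrophenyl member's: the difference goes from +1.5 kcal/mol to +2.4 kcal/mol, a change of 0.9 kcal/mol.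

In this class, where 320 pairs of 264 reactions are counted, a reaction energy shifts by 2.3 kcal/mol in the median, a difference by 0.4 kcal/mol (sizes only); eight in ten differences change by 0.9 kcal/mol at most; for the 192 pairs that can be ranked in the gas phase, the ranking in the conductor-like model of acetonitrile is the same in 175, reversed in none and too close to call in 17; this pair was itself counted.

If the pair is a new one of this class, the difference in the gas phase serves as the estimate in the conductor-like model of acetonitrile, to within 0.9 kcal/mol eight times out of ten; the lower member stays the lower in 175 of 192 pairs that can be ranked; for a single reaction energy the median shift is 2.3 kcal/mol, two times the difference's 0.4 kcal/mol or more; the 0.9 kcal/mol reflects how the differences scatter, not how accurate the continuum model is.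

For this pair the rule is off by 0.9 kcal/mol, a miss within the 0.9 kcal/mol that covers eight pairs in ten; in the gas phase as in the conductor-like model of acetonitrile, the lower reaction energy belongs to the trifluoromethyl member.

How often such an estimate holds was counted on some computed cases of the class; for further cases it may hold less often.

The gas-phase reaction energies are better taken from ωB97M-V/def2-TZVP, which on the same geometries gives +24.2 kcal/mol for the trifluoromethyl member and +24.4 kcal/mol for the 4-nitrophenyl member. By those values the two reaction energies are too close to rank.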